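`CC(C)/[C:3](=[C:5](\C)[CH-:9][N+:7](C)=[CH2:4])[CH3:8]`

Which bonds change in this step, and how high is its barrier?

H8-C4 has to form and H8-C8 has to break, and both can be read off the reaction `CC(C)/[C:3](=[C:5](\C)[CH-:9][N+:7](C)=[CH2:4])[CH3:8]>>CC(C)[C:3](/[C:5](C)=[CH:9]\[N:7](C)[CH3:4])=[CH2:8]`. The step drawn here, read from left to right, is a [1,6] shift of hydrogen from a methyl group, cis to the dipole on the far carbon of the vinyl group, to the methylene end of a vinyl azomethine ylide, giving an N-methyl-1-aminodiene.

Start with the reactant. N7 carries the formal positive charge; it bears a methyl group, a double bond to the methylene carbon C4 and a single bond to C9. C9 carries the formal negative charge and one hydrogen, and it is joined to C5. C5 bears a methyl group and a double bond to C3. C3 bears an isopropyl group and the methyl carbon C8, and H8 is one of the three hydrogens on C8.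

The product carries no formal charges. C4 is a methyl group on N7 and holds the former H8, and N7 is an amine nitrogen bearing two methyl groups and C9. C8 is a methylene end, as C8-C3 rises to a double bond. C5-C9 also rises to a double bond, while C3-C5 and N7-C4 each drop to a single bond.

Counted from the reactant at its lowest located minimum: electronic energies, gas phase, geometries from B3LYP-D3(BJ)/def2-SVP throughout. Between B3LYP-D3(BJ)/def2-SVP and ωB97M-V/def2-TZVP this step's barrier moves by +3.3 kcal/mol: from 3.7 kcal/mol to 7.0 kcal/mol. Among the 127 steps of its class computed alike the median move is +2.3 kcal/mol; between +1.2 kcal/mol and +3.3 kcal/mol lie eight of ten: this step lies at the upper edge of that span. What carries over to a next step computed alike is the barrier at B3LYP-D3(BJ)/def2-SVP plus the class's median, with an allowance of 1.1 kcal/mol, as an estimate of the barrier at ωB97M-V/def2-TZVP: in the class itself that held for eight of ten or more of the steps. By themselves this step's two barriers differ by 3.3 kcal/mol; counting the median in, the sum is 6.0 kcal/mol, the distance 1.0 kcal/mol: within the allowance. This step belongs to the 127 steps counted.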